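I begin with what the forecaster had. It could see the structures, the bonds that change, the level and the medium. It could see no number of the calculation. I put the same drawing in front of me: `N1(C[N:9]([C@H](Cc2ccccc2)C1=O)CCC[CH2:3][Br:7])NC(=O)[C@@H]1CN(Cc2ccc(F)cc2)C(C1)=O>>C1(C[C@@H](CN1Cc1ccc(F)cc1)C(=O)NN1C(=O)[C@H]([N+:9]2(C1)CCC[CH2:3]2)Cc1ccccc1)=O.[Br-:7]`.

I read it. N9 is a ring nitrogen. It carries a chain whose terminal carbon is C3, and C3 bears Br7. On the right, N9 is bonded to C3 and carries a positive charge. The new ring in the product has five atoms. Bromide stands alone. So N9-C3 forms and C3-Br7 breaks. The drawing shows a cyclisation in which an amine displaces bromide from its own chain.

Now I retell the forecast. The forecaster reasoned that the developing charges would make the step costly in the gas phase. The forecaster reasoned that the benzyl-bearing carbon beside N9 would hinder the attack. It thought that the acylated nitrogen nearby and the carbonyl would make N9 less basic. The forecaster expected both effects to raise the barrier. It expected the acidic hydrazide nitrogen-hydrogen group and polarised carbon-hydrogen bonds to fold around the departing bromide. That internal help should stabilise the emerging anion substantially. The forecaster concluded with one number for the barrier and one for each changing bond. The forecaster reasoned that a good leaving group like bromide would keep the transition state from being extremely late. It expected considerable charge separation in the gas phase all the same. The forecaster pictured C3-Br7 clearly stretched from its normal length and N9-C3 somewhat longer than the final bond.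

Now I turn to the calculation. The coordinates and energies were computed with a neural network potential named OrbMol v2. For the energies, the zero is the minimum at the start of the path, with gas-phase free energy (298 K, 1 atm, Grimme's treatment of low modes).

How large is the barrier? I commit to the computed figure: a barrier of 30.0 kcal/mol. The blind guess of 24.0 kcal/mol for the barrier came out 6.0 kcal/mol too low. For the step as a whole I note a 5.2 kcal/mol reaction energy, from the first minimum to the last, where the products remain together as an ion pair. A single starting conformer stands behind the barrier.

Now the bonds, and I take the breaking one. The reactant has C3-Br7 of length 1.95 Å at the reactant end. The computed saddle point shows C3-Br7 measuring 2.56 Å in the transition state. The guess of 2.55 Å for C3-Br7 ended up 0.01 Å too short.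

How far have the two bonds changed? The bond orders are Wiberg's, from GFN2-xTB. The saddle point carries a C3-Br7 bond order of 0.53 at the saddle point and an N9-C3 bond order of 0.35.

That leaves the forming bond. The product has N9-C3 of length 1.51 Å in the path's last minimum. The saddle point has N9-C3 at 1.98 Å at the saddle. The guess of 2.05 Å for N9-C3 turned out 0.07 Å too long. The potential approximates ωB97M-V/def2-TZVPD. The uphill reaction energy belongs to the gas phase. A polar solvent stabilises the ammonium and bromide ions, and there such a ring closure runs downhill.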